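Question: for the rearrangement `OC[C@@H:7](O)[C:9]#[N:1]>>OC[C@@H:7](O)[N+:1]#[C-:9]`, how high is the barrier at the level of the geometries, and what do the other levels give on those same structures?

Answer. C7-N1 forms and C7-C9 breaks. In the reactant `OC[C@@H:7](O)[C:9]#[N:1]` the carbon C7 carries a hydroxyl group, a hydroxymethyl group and the cyano group, and it holds that group through C9. In the product `OC[C@@H:7](O)[N+:1]#[C-:9]` the same C7 holds it through N1, which is now drawn with a positive formal charge, while C9 stands at the end of the chain with a negative one. The triple bond between C9 and N1 is drawn on both sides of the arrow, and the two hydroxyl groups are left as they were. The two-atom unit therefore has to turn round at C7 within a single step, and nothing else in the molecule is rebuilt.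

What does it cost to pass the saddle point of this turn, and how is the product placed in energy against the reactant? The convention comes before any value: barriers are counted from the minimum at the reactant end of the path; unless something else is named they are given in electronic energy, in the gas phase, at B3LYP-D3(BJ)/def2-SVP. At the geometry's own level the computed climb is a barrier of 54.1 kcal/mol in electronic energy above the minimum at the reactant end of the path at B3LYP-D3(BJ)/def2-SVP in the gas phase. The two ends of the path are separated by a 15.2 kcal/mol reaction energy in electronic energy between the minima at the two ends of the path at B3LYP-D3(BJ)/def2-SVP in the gas phase.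

Which values appear when the saddle point and both minima are kept as optimised and only the energy is evaluated again? The levels are taken by name, starting with the one that shares the basis set of the geometries. This single point yields a barrier of 54.7 kcal/mol in electronic energy above the minimum at the reactant end of the path at B3LYP/def2-SVP//B3LYP-D3(BJ)/def2-SVP in the gas phase, beside a 15.4 kcal/mol reaction energy in electronic energy between the minima at the two ends of the path at B3LYP/def2-SVP//B3LYP-D3(BJ)/def2-SVP in the gas phase. Set against the starting value, going from B3LYP-D3(BJ)/def2-SVP to B3LYP/def2-SVP//B3LYP-D3(BJ)/def2-SVP, in electronic energy in the gas phase, moves the barrier, counted from the minimum at the reactant end of the path, by 0.5 kcal/mol, which counts as about the same.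

Next come the two levels with the other basis set. For the saddle point the calculation finds a barrier of 52.3 kcal/mol in electronic energy above the minimum at the reactant end of the path at M06-2X/def2-TZVP//B3LYP-D3(BJ)/def2-SVP in the gas phase, and for the isomerisation as a whole a 15.0 kcal/mol reaction energy in electronic energy between the minima at the two ends of the path at M06-2X/def2-TZVP//B3LYP-D3(BJ)/def2-SVP in the gas phase. As for the shift, going from B3LYP-D3(BJ)/def2-SVP to M06-2X/def2-TZVP//B3LYP-D3(BJ)/def2-SVP, in electronic energy in the gas phase, lowers the barrier, counted from the minimum at the reactant end of the path, by 1.9 kcal/mol.

The remaining level returns a barrier of 50.9 kcal/mol in electronic energy above the minimum at the reactant end of the path at ωB97M-V/def2-TZVP//B3LYP-D3(BJ)/def2-SVP in the gas phase, with a 15.3 kcal/mol reaction energy in electronic energy between the minima at the two ends of the path at ωB97M-V/def2-TZVP//B3LYP-D3(BJ)/def2-SVP in the gas phase. Here going from B3LYP-D3(BJ)/def2-SVP to ωB97M-V/def2-TZVP//B3LYP-D3(BJ)/def2-SVP, in electronic energy in the gas phase, lowers the barrier, counted from the minimum at the reactant end of the path, by 3.3 kcal/mol.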